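The bromine atom stands directly on a reacting atom: in `O=[C:9]=[CH:1]Br` it is bonded to C1, which also carries one hydrogen and is joined by a double bond to C9, and C9 in turn holds a doubly bonded oxygen. The alkyl groups stand one atom away from the reacting centre: in `CCC(C)=[C:5]=[O:2]` an ethyl group and a methyl group share the carbon that is doubly bonded to C5, and C5 is doubly bonded to O2. Each partner is thus a ketene, but the two do not contribute the same atoms to the new ring. The ethyl-bearing ketene gives its central carbon C5 and its oxygen O2; the bromine-bearing ketene gives both of its carbons, C9 and C1.

The drawn product `CC/C(C)=[C:5]1\[O:2][C:9](=O)[C@H:1]1Br` holds a four-membered ring with one oxygen among its atoms. Reading the changes off the drawing, C1-C5 forms and C9-O2 forms, so two new bonds link the partners. C1-C9 drops to a single bond, and C5-O2 drops to a single bond. C9 keeps its outer oxygen as a carbonyl group, which stays outside the ring. C1 keeps its bromine and its hydrogen, and C5 keeps a double bond to the carbon with the ethyl and methyl groups.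

As drawn, from left to right, this step is a [2+2] cycloaddition of two ketenes to a 4-alkylidene beta-lactone (the diketene type).

The drawings leave several matters open. How many stages does the path have? Where along it does the transition state lie, and how high is the barrier? And do C1-C5 and C9-O2 form in concert, or one after the other?

Unless something else is named, an energy here is an electronic energy at B3LYP-D3(BJ)/def2-SVP in the gas phase, and a barrier is counted from the complex of the two partners. Bond orders are Wiberg bond orders in the IAO basis.

Following the path from the reactant end, the atoms to watch are the two pairs that are unbonded in the partners, C1 with C5 and C9 with O2: at 2% of the stretch of the path in which the bonds change the electronic energy at B3LYP-D3(BJ)/def2-SVP in the gas phase is 15.9 kcal/mol above the complex of the two partners, with C1-C5 at 2.42 Å (bond order 0.08), C9-O2 at 2.43 Å (0.04).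

On the number of stages, the answer is plain: the path has a single stage. The next thing to look for is the summit of the energy along the stretch. The transition state comes at 31% of the stretch of the path in which the bonds change, and judged by how far the bond changes have come, the transition state is early. For the height of that saddle point, the calculation gives a barrier in electronic energy above the complex of the two partners at B3LYP-D3(BJ)/def2-SVP in the gas phase that comes to 24.8 kcal/mol. Beside it stands a barrier in electronic energy above the complex of the two partners at ωB97M-V/def2-TZVP//B3LYP-D3(BJ)/def2-SVP in the gas phase that comes to 24.8 kcal/mol.

That leaves the two new bonds. Which of them has come further at the saddle point? At the transition state, C1-C5 is further along than C9-O2. And how do they run over the whole stretch? Along the path C9-O2 lags behind C1-C5. Where does each bond pass the midpoint of its change? C1-C5 reaches half of its change at 36% of the stretch of the path in which the bonds change, and C9-O2 reaches half of its change at 55% of that stretch.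

Then the same two pairs of atoms are in view once more, and at 99% of the stretch of the path in which the bonds change the electronic energy at B3LYP-D3(BJ)/def2-SVP in the gas phase is 13.7 kcal/mol below the complex of the two partners, with C1-C5 at 1.54 Å (bond order 0.97), C9-O2 at 1.40 Å (0.95).

The point at 99% of that stretch is not the path's end: its energy stands 15.4 kcal/mol above the minimum at the product end of the path. The step has a reaction energy in electronic energy between the minima at the two ends of the path at B3LYP-D3(BJ)/def2-SVP in the gas phase that comes to -29.1 kcal/mol.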